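Let us put the reaction on the board: `Cl[C:2]1=[CH:9]C[CH:7]=[CH:5]1.COc1ccccc1[CH:3]=[O:1]>>COc1ccccc1[C@@H:3]1[C@H:7]2C[C@H:9]([C:2](Cl)=[CH:5]2)[O:1]1`. In the five-membered ring, C2 carries the chlorine, and C9, one of the two reacting ring carbons, is its neighbour. A methylene group links C9 to C7, the other reacting ring carbon. C5 carries only hydrogen and stands between C7 and C2. In the aldehyde, C3 is doubly bonded to O1 and carries a benzene ring, and that ring has a methoxy group on the carbon next to the one bearing C3.

The step drawn here, read from left to right, is a hetero-Diels-Alder reaction of a diene with a heterodienophile.

Two bonds form, C7-C3 and C9-O1. C3-O1 drops to a single bond, and so do C2-C9 and C7-C5, while C5-C2 rises to a double bond. The saddle point and the minima on both sides are optimised at B3LYP-D3(BJ)/def2-SVP, and each of the other levels on our board is a single point on those geometries. At the saddle point the reacting atoms form a ring of six atoms, and its shape is endo.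

So we have two open questions. How high is this saddle point, and how far does that number differ from level to level? For our bookkeeping, unless something else is named, barriers are counted from the separated molecules and given in electronic energy, in the gas phase, at B3LYP-D3(BJ)/def2-SVP.

We take the shifts before the barriers, going through the levels name by name. At the top of the board, from B3LYP-D3(BJ)/def2-SVP to B3LYP/def2-SVP//B3LYP-D3(BJ)/def2-SVP the barrier, counted from the separated molecules, rises by 9.7 kcal/mol; both barriers are in electronic energy in the gas phase. Beneath that we write the step to the other basis set: from B3LYP-D3(BJ)/def2-SVP to B3LYP-D3(BJ)/def2-TZVP//B3LYP-D3(BJ)/def2-SVP the barrier, counted from the separated molecules, rises by 4.3 kcal/mol; both barriers are in electronic energy in the gas phase. With the next name on the board, from B3LYP-D3(BJ)/def2-SVP to PBE0-D3(BJ)/def2-SVP//B3LYP-D3(BJ)/def2-SVP the barrier, counted from the separated molecules, falls by 3.2 kcal/mol; both barriers are in electronic energy in the gas phase. Keeping that name and taking its other basis set, from B3LYP-D3(BJ)/def2-SVP to PBE0-D3(BJ)/def2-TZVP//B3LYP-D3(BJ)/def2-SVP the barrier, counted from the separated molecules, moves by 0.1 kcal/mol: the two values count as about the same; both barriers are in electronic energy in the gas phase. The last name on our list remains, and from B3LYP-D3(BJ)/def2-SVP to M06-2X/6-31G(d)//B3LYP-D3(BJ)/def2-SVP the barrier, counted from the separated molecules, moves by 0.6 kcal/mol: the two values count as about the same; both barriers are in electronic energy in the gas phase.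

Now the barriers themselves, in the same order. The geometry's own level gives a barrier of 17.0 kcal/mol at B3LYP-D3(BJ)/def2-SVP in the gas phase, in electronic energy, above the separated molecules. Beside the first shift we write a barrier of 26.7 kcal/mol at B3LYP/def2-SVP//B3LYP-D3(BJ)/def2-SVP in the gas phase, in electronic energy, above the separated molecules. Beside the second goes a barrier of 21.3 kcal/mol at B3LYP-D3(BJ)/def2-TZVP//B3LYP-D3(BJ)/def2-SVP in the gas phase, in electronic energy, above the separated molecules. The third line carries a barrier of 13.8 kcal/mol at PBE0-D3(BJ)/def2-SVP//B3LYP-D3(BJ)/def2-SVP in the gas phase, in electronic energy, above the separated molecules. On the fourth we have a barrier of 16.9 kcal/mol at PBE0-D3(BJ)/def2-TZVP//B3LYP-D3(BJ)/def2-SVP in the gas phase, in electronic energy, above the separated molecules. The fifth line holds a barrier of 17.6 kcal/mol at M06-2X/6-31G(d)//B3LYP-D3(BJ)/def2-SVP in the gas phase, in electronic energy, above the separated molecules.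

What about the far end of the path, the product set against the two starting molecules? The geometry's own level gives a -8.3 kcal/mol reaction energy at B3LYP-D3(BJ)/def2-SVP in the gas phase, in electronic energy, between the separate, relaxed molecules of the two sides. Our next entry is a 0.9 kcal/mol reaction energy at B3LYP/def2-SVP//B3LYP-D3(BJ)/def2-SVP in the gas phase, in electronic energy, between the separate, relaxed molecules of the two sides. Then comes a -1.9 kcal/mol reaction energy at B3LYP-D3(BJ)/def2-TZVP//B3LYP-D3(BJ)/def2-SVP in the gas phase, in electronic energy, between the separate, relaxed molecules of the two sides. The third of the other levels supplies a -16.8 kcal/mol reaction energy at PBE0-D3(BJ)/def2-SVP//B3LYP-D3(BJ)/def2-SVP in the gas phase, in electronic energy, between the separate, relaxed molecules of the two sides. Under it we write a -12.2 kcal/mol reaction energy at PBE0-D3(BJ)/def2-TZVP//B3LYP-D3(BJ)/def2-SVP in the gas phase, in electronic energy, between the separate, relaxed molecules of the two sides. The row closes with a -14.9 kcal/mol reaction energy at M06-2X/6-31G(d)//B3LYP-D3(BJ)/def2-SVP in the gas phase, in electronic energy, between the separate, relaxed molecules of the two sides.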